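`COC(=O)[N-:3]/[N+:2](C)=[N:9]/C.C1[CH:4]=[CH:7]1`

Two bonds have to be made, N9-C4 and N3-C7. In the drawing C4-C7 drops to a single bond, and N9-N2 drops to a single bond. Check each of those claims against the reaction itself: `COC(=O)[N-:3]/[N+:2](C)=[N:9]/C.C1[CH:4]=[CH:7]1>>COC(=O)[N:3]1[N:2](C)[N:9](C)[C@H:4]2C[C@@H:7]12`. The step drawn here, read from left to right, is a 1,3-dipolar cycloaddition of an azimine to an alkene.

In `C/[N:9]=[N+:2](\C)[N-:3]C(=O)OC` three nitrogen atoms stand in a chain. N3 carries the negative formal charge and the methoxycarbonyl group, N2 carries the positive formal charge and a methyl group, and N9 carries a methyl group of its own. In `[CH:7]1=[CH:4]C1` C4 and C7 share the double bond of a three-membered ring, and a methylene group is bonded to both. Each end of the nitrogen chain must find a carbon: N9 goes to C4, N3 goes to C7, and N2 stays between them. In `COC(=O)[N:3]1[C@@H:7]2C[C@@H:4]2[N:9](C)[N:2]1C` the new ring holds N3, N2, N9, C4 and C7, five atoms, and it shares C4-C7 with the three-membered ring. Both formal charges are gone from the drawing.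

Claims about the path need fixed terms. In what follows, the level is B3LYP-D3(BJ)/def2-SVP in the gas phase and the energies are given in electronic energy, unless something else is named; a barrier is counted from the complex of the two partners. The path computed for this step runs through the endo saddle point. By bond order is meant the Wiberg bond order in the IAO basis, by charge the IAO charge.

What separates N9 from C4, and N3 from C7, near the start of the stretch? At 1% of the stretch of the path in which the bonds change the electronic energy at B3LYP-D3(BJ)/def2-SVP in the gas phase is 2.1 kcal/mol above the complex of the two partners, with N9-C4 at 2.63 Å (bond order 0.07), N3-C7 at 2.68 Å (0.06).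

Where does the transition state lie? The transition state lies at 38% of the stretch of the path in which the bonds change. Does that count as early or late? Judged by how far the bond changes have come, the transition state is early. And how high is this saddle point? The climb comes out as a 5.9 kcal/mol barrier in electronic energy above the complex of the two partners at B3LYP-D3(BJ)/def2-SVP in the gas phase, and beside it stands an 8.9 kcal/mol barrier in electronic energy above the complex of the two partners at ωB97M-V/def2-TZVP//B3LYP-D3(BJ)/def2-SVP in the gas phase.

Which of the two new bonds has come further at that saddle point? N9-C4 and N3-C7 are about equally far along at the transition state. One position proves little, so what about the whole path: do N9-C4 and N3-C7 change one after the other, or as a pair? Along the path N9-C4 and N3-C7 change together. Where, then, does each reach the midpoint of its change? N9-C4 reaches half of its change at 54% of the stretch of the path in which the bonds change, and N3-C7 reaches half of its change at 57% of that stretch. The path has a single stage.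

What lengths and bond orders do N9-C4 and N3-C7 reach at the last point worth inspecting? At 96% of the stretch of the path in which the bonds change the electronic energy at B3LYP-D3(BJ)/def2-SVP in the gas phase is 36.6 kcal/mol below the complex of the two partners, with N9-C4 at 1.54 Å (bond order 0.96), N3-C7 at 1.60 Å (0.89). At 96% of that stretch the path is not yet at its end: the energy there lies 16.1 kcal/mol above the minimum at the product end of the path. The whole step carries a -52.7 kcal/mol reaction energy in electronic energy between the minima at the two ends of the path at B3LYP-D3(BJ)/def2-SVP in the gas phase.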